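`COC(=O)CC[C@H:7]([CH2:6]C)[O:9][C:1](SC)=[S:2]>>COC(=O)CC/[CH:7]=[CH:6]/C.CS[C:1](=[O:9])[SH:2]`

`CS[C:1]([O:9][C@@H:7](CC1OCCO1)[CH2:6]C)=[S:2]>>C/[CH:6]=[CH:7]/CC1OCCO1.CS[C:1](=[O:9])[SH:2]`

Each of the two reactions drawn here, read from left to right, is a Chugaev elimination.

Single change between the two structures: one group, a (methoxycarbonyl)methyl group in the (methoxycarbonyl)methyl member and a 1,3-dioxolan-2-yl ring in the 1,3-dioxolan-2-yl member. That ring has five atoms, two of them oxygen. Note to self on position: the group hangs on a methylene, and that methylene is bonded to C7. One methylene therefore lies between the group and C7, and the group stands not on a reacting atom but on a neighbour of one.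

Everything else is shared. Each reactant is the S-methyl dithiocarbonate of a secondary alcohol: O9 joins C7 to C1, and C1 carries S2 as its double-bonded sulfur plus a methylthio group. C6 is the methylene of the ethyl group on C7, and H6 is one of its hydrogens.

Bonds, for both: H6-S2 forms, H6-C6 breaks, C7-O9 breaks. C6-C7 rises to a double bond, O9-C1 rises to a double bond, C1-S2 drops to a single bond. At the transition state S2, C1, O9, C7, C6 and H6 form a ring of six atoms.

Products: a trans alkene across C6-C7, with a methyl group on C6 and the methylene bearing the changed group on C7, plus one shared fragment, where C1 holds O9 as a carbonyl oxygen, the methylthio group and S2, now a thiol sulfur bearing the former H6.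

Two barriers that lie 1.0 kcal/mol or less apart count as too close to call; the kind of energy and the level stay the same throughout: electronic energy, at B3LYP-D3(BJ)/def2-SVP; both members' barriers are counted from the reactant at its lowest located minimum; the geometries come from the gas phase for both media.

The (methoxycarbonyl)methyl member's barrier stands at 37.7 kcal/mol and the 1,3-dioxolan-2-yl member's at 36.7 kcal/mol in the gas phase; with 1.0 kcal/mol between the two, the barriers are too close to call.

In a conductor-like polarizable continuum model of toluene the calculation gives 36.6 kcal/mol for the (methoxycarbonyl)methyl member and 35.1 kcal/mol for the 1,3-dioxolan-2-yl member, a gap of 1.5 kcal/mol with the 1,3-dioxolan-2-yl member as the lower.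

The barriers move by -1.1 kcal/mol for the (methoxycarbonyl)methyl member and by -1.6 kcal/mol for the 1,3-dioxolan-2-yl member between the gas phase and the conductor-like model of toluene; taken as the 1,3-dioxolan-2-yl member's barrier less the (methoxycarbonyl)methyl member's, the gap is -1.0 kcal/mol in the gas phase and -1.5 kcal/mol in the conductor-like model of toluene, a move of 0.5 kcal/mol.

With 117 pairs of 137 reactions of this class counted, barriers move by 0.8 kcal/mol in the median, gaps by 0.3 kcal/mol, each taken without its sign; in eight of ten pairs the gap moves by 0.7 kcal/mol at most; where the gap is called in the gas phase, in 85 pairs, the order holds in the conductor-like model of toluene in 78, turns in none and is too close to call in 7; this pair is one of those counted.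

Should a further pair of this class come up, take the gap in the gas phase as the estimate of the gap in the conductor-like model of toluene, usually to within 0.7 kcal/mol; a single barrier is another matter: its median move, 0.8 kcal/mol, is at least twice the gap's, 0.3 kcal/mol; what is counted is what the change of medium does to a pair's gap, not the error of the continuum model.

Here the gap moves by 0.5 kcal/mol, which is within the allowance of 0.7 kcal/mol; and an order that cannot be called in the gas phase is called in the conductor-like model of toluene: the lower barrier is the 1,3-dioxolan-2-yl member's.

How often such an estimate holds was counted on some computed cases of the class; for further cases it may hold less often.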